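How far along its path does the saddle point of this step lie, and does the step go with the others of its class?

Let us take it slowly and begin with what the drawing shows: `C[N+:8]([C-:3](c1ccc(Br)cc1)[CH:6]=[CH2:5])=[CH2:1]>>C[N:8]1[C:3](c2ccc(Br)cc2)=[CH:6][CH2:5][CH2:1]1`. On the left stands an open chain with formal charges on two neighbouring atoms. N8 carries the positive charge and bears three groups: a methyl group, the methylene end C1, joined to N8 by a double bond, and C3, joined to N8 by a single bond. C3 carries the negative charge. Besides N8, two groups sit on C3: a phenyl ring with a bromine atom at its para position, and the vinyl group made of C6 and C5. C6 stands next to C3 and bears one hydrogen. C5 is the other methylene end, with two hydrogens. Read along the chain from C1 through N8, C3 and C6 to C5, and you pass five atoms. The two atoms at its ends, C1 and C5, carry only hydrogens besides their neighbours in the chain, while the bromophenyl ring sits on C3, in the interior of the chain.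

As drawn, from left to right, this step is a 1,5-electrocyclisation of a C-vinyl azomethine ylide.

Now walk through the bonds of that chain. The two ends meet: C1-C5 forms, and this new bond closes the ring. It is the only bond that forms, and no bond as drawn breaks. Three bonds change their order in the drawing. C3-C6 rises to a double bond. N8-C1 drops to a single bond. C6-C5 drops to a single bond as well. N8 and C3 stay joined by a single bond on both sides of the arrow.

The product, `C[N:8]1[CH2:1][CH2:5][CH:6]=[C:3]1c1ccc(Br)cc1`, is neutral and holds a five-membered ring with one nitrogen atom in it. In that ring N8 has three single bonds, to the methyl group, to C1 and to C3. C3 keeps the bromophenyl ring and now carries the double bond to C6. C5 and C1 are methylene carbons side by side in the ring, and C1 is the ring atom bonded to N8.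

At B3LYP-D3(BJ)/def2-SVP in the gas phase: electronic energies, counted from the minimum at the reactant end of the path; a bond's progress is the share made of its change in Wiberg bond order between the path's two ends. This step's barrier is 8.2 kcal/mol and its reaction energy -40.9 kcal/mol. The saddle point has C1-C5 at 2.45 Å (bond order 0.41). The forming bond has come 31% of its way at the saddle point; the 95 steps of its class computed alike show a median of 31%, eight of ten between 30% and 33%: this step lies at that median. Up to a reaction energy of -40.9 kcal/mol, their median, these steps make up the more downhill half, with saddle points at a median of 31%; the other half at 32%: within a point of each other: in this class the two halves do not part; this step is of the more downhill half. Three classes computed alike, in the order of their median reaction energies, each with that median and with the median of how far the bonds have come at its saddle points: this step's class, 95 steps: -40.9 kcal/mol, 31%; a ring closure of an alpha-diazoimine to a 1,2,3-triazole, 70 steps: -21.4 kcal/mol, 20%; a four-electron ring opening of a 1-azetine, 330 steps: -6.0 kcal/mol, 47%. In this step's class the bonds have come within 2 points of the class's median in eight of ten or more of the steps: so much to allow for on a next step of the class.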